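In `COC(=O)[c:5]1c(=O)o[cH:8][cH:6][cH:1]1.N#CC[CH:3]=[CH2:7]>>COC(=O)[C@:5]12C(=O)O[C@H:8]([CH:6]=[CH:1]1)[C@@H:3](CC#N)[CH2:7]2`, a methyl ester group sits on C5, the lactone carbonyl carbon stands next to it on the ring, and the ring oxygen is bonded to C8, which bears one hydrogen. As drawn, from left to right, this step is a Diels-Alder reaction of a 2-pyrone with an alkene. The cyclic partner, `COC(=O)[c:5]1[cH:1][cH:6][cH:8]oc1=O`, has six ring atoms: C5, the lactone carbonyl carbon, the ring oxygen, C8, C6 and C1. The other partner, `[CH2:7]=[CH:3]CC#N`, is an alkene in which C3 bears a cyanomethyl group and C7 is a methylene end. The product, `COC(=O)[C@@:5]12[CH:1]=[CH:6][C@@H:8](OC1=O)[C@@H:3](CC#N)[CH2:7]2`, is a bridged bicyclic lactone with C5 and C8 as its bridgeheads. Three bridges of two atoms each link them: the lactone carbonyl carbon with the ring oxygen, C1 with C6, and C7 with C3. Two bonds form, C5-C7 and C8-C3, and no bond between two atoms is gone on the product side. C5-C1 drops to a single bond, C6-C8 drops to a single bond, and C7-C3 drops to a single bond, while C1-C6 rises to a double bond. On the product side, C5 is bonded to four carbons: the ester carbonyl carbon, the lactone carbonyl carbon, C1 and C7. C8 is bonded to the ring oxygen, C6, C3 and one hydrogen. C3 is bonded to C8, C7, the cyanomethyl carbon and one hydrogen, and C7 to C5, C3 and two hydrogens. C5, C8 and C3 are drawn as stereocentres in the product. Only the level of the energy changes: the geometries are those of B3LYP-D3(BJ)/def2-SVP; each reaction energy is taken between the separate, relaxed molecules of the two sides; all energies are electronic energies in the gas phase. The reaction energy of this step is -27.2 kcal/mol at B3LYP-D3(BJ)/def2-SVP, -32.5 kcal/mol at ωB97M-V/def2-TZVP; the shift is -5.3 kcal/mol. Over 317 counted steps of this class, the shift has a median of -5.2 kcal/mol, eight of ten from -6.4 kcal/mol to -4.2 kcal/mol; this step, one of those counted, lies inside that span. For a further step of this class, its reaction energy at B3LYP-D3(BJ)/def2-SVP less 5.2 kcal/mol stands for the one at ωB97M-V/def2-TZVP; the margin is 1.2 kcal/mol (how far the span above reaches from its median); the margin tells how well the one level can stand in for the other in this class, not how accurate either is. For this step the rule yields -27.2 kcal/mol less 5.2 kcal/mol, that is -32.4 kcal/mol, where ωB97M-V/def2-TZVP gives -32.5 kcal/mol; the difference, 0.1 kcal/mol, is inside the margin.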